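The forecaster could see the drawn structures and the bonds that change, and it could see no number from the calculation. What it had in front of it was this step: `Fc1ccccc1-c1cc[n:5][c:8]([N:4]=[N+:1]=[N-:7])c1>>Fc1ccccc1-c1cc[n:5]2[n:7][n:1][n:4][c:8]2c1`. The step drawn here, read from left to right, is an azide-tetrazole ring closure.

What do the drawings show? On the left, an azide chain of N4, N1 and N7 hangs on C8 of a pyridine ring, and C8 stands beside the ring nitrogen N5. A fluorophenyl group sits on the ring carbon opposite N5. On the right, the product has a five-membered ring fused to a six-membered ring. The two rings share N5 and C8. The new bond is N5-N7, and the drawings show no bond lost.

How high should the barrier be? The forecaster reasoned that a closure inside one molecule would be facile. It expected the cost to lie mainly in bending the azide. The fluorophenyl group was thought to be too remote from N5 and C8 to change the barrier much. The forecaster concluded with a single value for the barrier.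

How long should the new bond be at the transition state? The forecaster pictured N5-N7 contracted by then but still longer than the final bond. It expected the azide to be noticeably bent at that point.

What should the transition state look like? The forecaster reasoned that the new bond would be only partly made, and that the reorganisation of the azide pi system would be incomplete. It judged that the bending of the azide would be substantial. The forecaster concluded that the transition state should be central.

Now the calculation, one question at a time, beginning with the height. As to the energies, the level is PBE0-D3(BJ)/def2-TZVP//B3LYP-D3(BJ)/def2-SVP in the gas phase and the energies are given in electronic energy, unless something else is named; a barrier is counted from the minimum at the reactant end of the path. The closure faces a 19.9 kcal/mol barrier in electronic energy above the minimum at the reactant end of the path at PBE0-D3(BJ)/def2-TZVP//B3LYP-D3(BJ)/def2-SVP in the gas phase. The blind forecast of 17.0 kcal/mol for the barrier in electronic energy above the minimum at the reactant end of the path at PBE0-D3(BJ)/def2-TZVP//B3LYP-D3(BJ)/def2-SVP in the gas phase was 2.9 kcal/mol too low. The step as a whole comes with a -4.5 kcal/mol reaction energy in electronic energy between the minima at the two ends of the path at PBE0-D3(BJ)/def2-TZVP//B3LYP-D3(BJ)/def2-SVP in the gas phase.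

The new bond is the next question. For this bond, the optimised structures give an N5-N7 distance of 1.35 Å at the product end of the path and an N5-N7 distance of 1.98 Å at the transition state. The forecast of 1.95 Å for N5-N7 was 0.03 Å too short, which counts as a hit.

That leaves the bonding at the saddle point. Charges are IAO charges and bond orders are Wiberg bond orders in the IAO basis, at B3LYP-D3(BJ)/def2-SVP. The three bonds in question show a bond order of 0.45 for N5-N7 at the transition state, a bond order of 1.18 for C8-N4 and a bond order of 2.09 for N1-N7. N5-N7 has made 36% of its change in bond order. Among the charges stand a charge of -0.32 e on N5 at the reactant end of the path and a charge of -0.19 e on N5 at the transition state. Beside these stand a charge of -0.13 e on N7 at the reactant end of the path and a charge of -0.07 e on N7 at the transition state.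

What kind of transition state is this, then? The blind forecast that the transition state would be central does not hold: this is an early transition state.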